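A: Start with the drawing. `CC(=O)[C:9]1=[C:3](C)[N:6](C)[C:7](=[O:4])[C:8]1=[O:5]` and `C[C:3]1=[C:9](Br)[C:8](=O)[C:7](=[O:4])[N:6]1C` share a five-membered ring of C9, C3, N6, C7 and C8, with methyl groups on C3 and N6 and carbonyl oxygens on C7 and C8.

B: What comes apart?

A: N6-C7 and C7-C8 break, and C7 leaves with O4 as carbon monoxide, `[C-]#[O+]`. N6-C3 rises to a double bond, C8-C9 rises to a double bond, C7-O4 rises to a triple bond, and C9-C3 drops to a single bond. The open chains are `C/[N:6]=[C:3](\C)[C:9](=[C:8]=[O:5])C(C)=O` and `C/[N:6]=[C:3](\C)[C:9](Br)=[C:8]=O`, each a ketene at C8.

B: And the one change?

A: It sits on C9: an acetyl group in one member, a bromine atom in the other. C9 is bonded to C8, which loses its bond to C7, and C9 keeps its group throughout.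

B: What would one expect from that?

A: The forecaster reasoned that the acetyl carbonyl would accept electron density from the forming ketene terminus at C9. The forecaster argued that this stabilisation would grow as the ring opens and would lower the transition state more than the reactant. Bromine on C9 should offer much less to that terminus. The forecaster concluded that the acetyl member would have the lower barrier by a moderate gap.

B: And the calculation?

A: Energies are given in electronic energy at ωB97M-V/def2-TZVP//B3LYP-D3(BJ)/def2-SVP in the gas phase, unless something else is named, and a barrier is counted from the reactant at its lowest located minimum. On the order of the two members, the blind forecast that the acetyl member would have the lower barrier holds: the barrier in electronic energy above the reactant at its lowest located minimum at ωB97M-V/def2-TZVP//B3LYP-D3(BJ)/def2-SVP in the gas phase for the bromo member, 48.0 kcal/mol, is higher than that for the acetyl member, 46.1 kcal/mol. The blind forecast of 3.0 kcal/mol for the gap by which the acetyl member would lie below the other, both barriers taken in electronic energy above the reactant at its lowest located minimum at ωB97M-V/def2-TZVP//B3LYP-D3(BJ)/def2-SVP in the gas phase, came out 1.1 kcal/mol too large, which counts as a hit.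

B: Stated from one member to the other?

A: Going from the acetyl member to the bromo member, the barrier in electronic energy above the reactant at its lowest located minimum at ωB97M-V/def2-TZVP//B3LYP-D3(BJ)/def2-SVP in the gas phase of the bromo member lies 1.9 kcal/mol above that of the acetyl member.

B: Now the transition states. What of the two bonds at C7?

A: By bond order is meant the Wiberg bond order in the IAO basis, at B3LYP-D3(BJ)/def2-SVP. For those two bonds, the two members are about the same in the N6-C7 distance, the C7-C8 distance, the mean share of their change in bond order that the two breaking bonds have made and the synchronicity, all at the transition state.

B: Where on the path does the saddle point stand?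

A: The transition state is late in both members.

B: And where does the step end?

A: With the open chain and carbon monoxide. The reaction energy in electronic energy between the separate, relaxed molecules of the two sides at ωB97M-V/def2-TZVP//B3LYP-D3(BJ)/def2-SVP in the gas phase for the acetyl member, 34.0 kcal/mol, is lower than that for the bromo member, 36.7 kcal/mol.

B: And the two barriers on the geometry's own level?

A: The barrier in electronic energy above the reactant at its lowest located minimum at B3LYP-D3(BJ)/def2-SVP in the gas phase for the acetyl member, 50.4 kcal/mol, and that for the bromo member, 50.7 kcal/mol, are about the same.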